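`COB(OC)[C@@H]1C[C@@H:3]2[N:6]=[N:7][C@@:5]1(C)[N:9]=[N:1]2`

Which bonds are made and broken around C3, C5, N1 and N9 in `COB(OC)[C@@H]1C[C@@H:3]2[N:6]=[N:7][C@@:5]1(C)[N:9]=[N:1]2>>COB(OC)[C@@H]1C[CH:3]=[N:6][N:7]=[C:5]1C.[N:1]#[N:9]`?

The step drawn here, read from left to right, is a retro-Diels-Alder loss of dinitrogen from the bicyclic adduct of an azine and an alkene.

The two bonds that break are C5-N9 and N1-C3. No new bond joins two atoms that stand apart in the reactant. What the products gain lies between atoms that are already neighbours: N9-N1 rises to a triple bond, C5-N7 rises to a double bond and C3-N6 rises to a double bond, while N6-N7 drops to a single bond.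

What is the starting molecule? It is `COB(OC)[C@@H]1C[C@H:3]2[N:1]=[N:9][C@:5]1(C)[N:7]=[N:6]2`, a bicycle with C3 and C5 as its bridgeheads. Three bridges of two atoms each link them: N6 and N7, N1 and N9, and a pair of carbons, one a methylene group and the other a ring carbon with one hydrogen and a dimethoxyboryl group.

What sits at the reacting carbons? C3 carries one hydrogen and is joined to the methylene group. C5 carries a methyl group and is joined to the boron-bearing carbon.

What comes out on the other side? One product is `COB(OC)[C@@H]1CC=NN=C1C`, a six-membered ring of four carbons and two nitrogens, with the dimethoxyboryl group on a ring carbon. The other is `[N:1]#[N:9]`, dinitrogen, made up of N1 and N9.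

The comparison is of electronic energies in the gas phase; only the level of the energy changes: the geometries are those of B3LYP-D3(BJ)/def2-SVP; a reaction energy is the difference between the separate, relaxed molecules of the two sides.

From M06-2X/def2-TZVP to ωB97M-V/def2-TZVP this step's reaction energy goes from -37.0 kcal/mol to -35.0 kcal/mol: a shift of +2.0 kcal/mol.

Within the class, over 538 counted steps, the median shift is +2.1 kcal/mol, with eight of ten between +1.8 kcal/mol and +2.5 kcal/mol; this step, one of those counted, lies inside that span.

For a further step of this class, the estimate of the reaction energy at ωB97M-V/def2-TZVP is the value at M06-2X/def2-TZVP plus 2.1 kcal/mol, allowing 0.4 kcal/mol, that span's farthest reach from its median; it is the shift's spread that the margin measures: how near either level comes to the true value is another matter.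

This step by the rule: -37.0 kcal/mol plus 2.1 kcal/mol comes to -34.9 kcal/mol; at ωB97M-V/def2-TZVP the calculation gives -35.0 kcal/mol, a gap of 0.1 kcal/mol, inside the margin.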